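Let us put the step on the board and mark what has to be made and broken: `C[N:6]=[N+:5]=[N-:8].C/[CH:3]=[CH:9]/C>>C[N:6]1[N:5]=[N:8][C@@H:9](C)[C@@H:3]1C`. N6-C3 forms, and N8-C9 forms. N6-N5 drops to a single bond, and C3-C9 drops to a single bond. No bond is drawn as breaking outright. The product ring holds five atoms: N6, N5, N8, C9 and C3. The methyl groups stay where they are, on N6, C3 and C9.

The step drawn here, read from left to right, is a 1,3-dipolar cycloaddition of an azide to an alkene.

At the saddle point the reacting atoms form a ring of five. We optimise that saddle point and the minima on both sides once, at B3LYP-D3(BJ)/def2-SVP in gas phase. Every other level we discuss today is a single point on those geometries. So two questions go on the board. How high is the saddle point above the separated molecules, and how far does that number differ from level to level? And what does the reaction energy come to at each level?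

Our convention for the numbers: energies are given in electronic energy at B3LYP-D3(BJ)/def2-SVP in the gas phase and a barrier is counted from the separated molecules, unless something else is named.

We start with the level of the geometry itself. The calculation gives a 15.0 kcal/mol barrier above the separated molecules, in electronic energy at B3LYP-D3(BJ)/def2-SVP in the gas phase. For the step as a whole we have a reaction energy that comes to -29.6 kcal/mol between the separate, relaxed molecules of the two sides, in electronic energy at B3LYP-D3(BJ)/def2-SVP in the gas phase.

Next we write B3LYP/def2-SVP on the board. The saddle point now carries a 21.7 kcal/mol barrier above the separated molecules, in electronic energy at B3LYP/def2-SVP//B3LYP-D3(BJ)/def2-SVP in the gas phase. The two sides of the step are separated by a reaction energy that comes to -23.3 kcal/mol between the separate, relaxed molecules of the two sides, in electronic energy at B3LYP/def2-SVP//B3LYP-D3(BJ)/def2-SVP in the gas phase. Set against B3LYP-D3(BJ)/def2-SVP, B3LYP/def2-SVP//B3LYP-D3(BJ)/def2-SVP raises the barrier, counted from the separated molecules, by 6.7 kcal/mol; both barriers are in electronic energy in the gas phase.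

Let us move along to PBE0-D3(BJ)/def2-SVP. How high is the saddle point here? We compute a 15.0 kcal/mol barrier above the separated molecules, in electronic energy at PBE0-D3(BJ)/def2-SVP//B3LYP-D3(BJ)/def2-SVP in the gas phase. The step as a whole comes with a reaction energy that comes to -37.0 kcal/mol between the separate, relaxed molecules of the two sides, in electronic energy at PBE0-D3(BJ)/def2-SVP//B3LYP-D3(BJ)/def2-SVP in the gas phase. Set against B3LYP-D3(BJ)/def2-SVP, PBE0-D3(BJ)/def2-SVP//B3LYP-D3(BJ)/def2-SVP moves the barrier, counted from the separated molecules, by 0.0 kcal/mol: the two values count as about the same; both barriers are in electronic energy in the gas phase.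

Now we keep that name and change the basis set, which brings us to PBE0-D3(BJ)/def2-TZVP. Here we find an 18.2 kcal/mol barrier above the separated molecules, in electronic energy at PBE0-D3(BJ)/def2-TZVP//B3LYP-D3(BJ)/def2-SVP in the gas phase. Beside it we write a reaction energy that comes to -32.6 kcal/mol between the separate, relaxed molecules of the two sides, in electronic energy at PBE0-D3(BJ)/def2-TZVP//B3LYP-D3(BJ)/def2-SVP in the gas phase. Set against B3LYP-D3(BJ)/def2-SVP, PBE0-D3(BJ)/def2-TZVP//B3LYP-D3(BJ)/def2-SVP raises the barrier, counted from the separated molecules, by 3.2 kcal/mol; both barriers are in electronic energy in the gas phase.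

Two names remain, and they share a basis set. We take M06-2X/6-311+G(d,p) next, and the saddle point has a 19.8 kcal/mol barrier above the separated molecules, in electronic energy at M06-2X/6-311+G(d,p)//B3LYP-D3(BJ)/def2-SVP in the gas phase. For the whole step we note a reaction energy that comes to -34.1 kcal/mol between the separate, relaxed molecules of the two sides, in electronic energy at M06-2X/6-311+G(d,p)//B3LYP-D3(BJ)/def2-SVP in the gas phase. Set against B3LYP-D3(BJ)/def2-SVP, M06-2X/6-311+G(d,p)//B3LYP-D3(BJ)/def2-SVP raises the barrier, counted from the separated molecules, by 4.8 kcal/mol; both barriers are in electronic energy in the gas phase.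

The board ends with ωB97X-D/6-311+G(d,p). Our saddle point there has a 20.1 kcal/mol barrier above the separated molecules, in electronic energy at ωB97X-D/6-311+G(d,p)//B3LYP-D3(BJ)/def2-SVP in the gas phase. The step comes with a reaction energy that comes to -34.0 kcal/mol between the separate, relaxed molecules of the two sides, in electronic energy at ωB97X-D/6-311+G(d,p)//B3LYP-D3(BJ)/def2-SVP in the gas phase. Set against B3LYP-D3(BJ)/def2-SVP, ωB97X-D/6-311+G(d,p)//B3LYP-D3(BJ)/def2-SVP raises the barrier, counted from the separated molecules, by 5.1 kcal/mol; both barriers are in electronic energy in the gas phase.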